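Which bonds change in `C[N-:8][N+:9]#[C:6]C(F)(F)F.C1C[C:3](=[O:1])CCO1>>C[N:8]1[N:9]=[C:6](C(F)(F)F)[O:1][C:3]12CCOCC2`, and what does the calculation say of its barrier?

Two bonds have to be made, C6-O1 and N8-C3, and none has to be broken outright: the drawn triple bond C6-N9 and the drawn double bond O1-C3 each give up one of their bonds. The two partners are `C[N-][N+]#CC(F)(F)F` and `O=C1CCOCC1`. The step drawn here, read from left to right, is a 1,3-dipolar cycloaddition of a nitrile imine to a carbonyl group.

Take the nitrile imine first, `C[N-:8][N+:9]#[C:6]C(F)(F)F`. Its chain runs from N8 through N9 to C6. N8 carries a methyl group and the formal negative charge, N9 carries the formal positive charge, and the triple bond joins N9 to C6. C6 also carries a trifluoromethyl group.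

The partner, `C1C[C:3](=[O:1])CCO1`, is a cyclic ketone, a six-membered ring of five carbons and one ring oxygen. Its carbonyl carbon is C3, and two methylene groups lead from C3 to the ring oxygen on each side. O1 is the carbonyl oxygen, attached to C3 by the double bond.

The ends of the chain meet the ends of the carbonyl group: C6 bonds to O1, and N8 bonds to C3. At the saddle point the reacting atoms form a ring of five atoms: C6, O1, C3, N8 and N9.

What is new in `C[N:8]1[N:9]=[C:6](C(F)(F)F)[O:1][C:3]12CCOCC2` is a five-membered ring closed by C6-O1 and N8-C3. C6-N9 is a double bond there, O1-C3 drops to a single bond, and neither nitrogen carries a formal charge. C3 belongs to both rings, the six-membered one and the new one, and now bears O1 and N8.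

Both barriers are electronic energies in the gas phase, counted from the separated molecules, on geometries from B3LYP-D3(BJ)/def2-SVP. -7.0 kcal/mol: by so much this step's barrier moves from B3LYP/def2-SVP, 12.1 kcal/mol, to B3LYP-D3(BJ)/def2-SVP, 5.1 kcal/mol. Its class, 35 steps computed alike, has a median of -6.5 kcal/mol for that change, with eight of ten from -8.2 kcal/mol to -4.3 kcal/mol: this step lies inside that span. What to allow for on a next step of this class computed alike: 2.2 kcal/mol around the barrier at B3LYP/def2-SVP with the class's median added, as in eight of ten or more of these steps. This step's own sum, 5.6 kcal/mol, misses its barrier at B3LYP-D3(BJ)/def2-SVP by 0.5 kcal/mol: within the allowance; taken as it is, the barrier at B3LYP/def2-SVP misses that at B3LYP-D3(BJ)/def2-SVP by 7.0 kcal/mol; this step is one of the 35 steps counted.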